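`Fc1ccc([N:9]=[N+:6]=[N-:1])cc1.C[C:4]#[C:8]CO`

Five atoms make up the ring in which the bonds change: N9, N6 and N1 of the azide, and C4 and C8 of the alkyne. The azide is `Fc1ccc([N:9]=[N+:6]=[N-:1])cc1`. Its three nitrogen atoms form an unbranched chain: N9 is bonded to a benzene ring, N6 stands in the middle with a formal positive charge, and N1 is the free end with a formal negative charge. The benzene ring carries a fluorine atom para to N9, outside the ring of reacting atoms. The alkyne is `C[C:4]#[C:8]CO`, an unbranched chain of four carbon atoms with its triple bond between C4 and C8. C4 carries a methyl group, and C8 carries a hydroxymethyl group, whose oxygen atom is separated from C8 by one methylene carbon. The whole change is `Fc1ccc([N:9]=[N+:6]=[N-:1])cc1.C[C:4]#[C:8]CO>>C[c:4]1[n:9](-c2ccc(F)cc2)[n:6][n:1][c:8]1CO`. In this one step, two new bonds form, N9-C4 and N1-C8, and they join the two molecules into a ring. No bond is marked as breaking: N9-N6, N6-N1 and C4-C8 all remain as ring bonds of the product, each with its bond order reduced. The product is `C[c:4]1[n:9](-c2ccc(F)cc2)[n:6][n:1][c:8]1CO`, a triazole. Its ring holds three adjacent nitrogen atoms and two adjacent carbon atoms, and the structure as drawn has no formal charges. N9 still carries the fluorinated benzene ring and has C4 as its ring neighbour, so the methyl group and the benzene ring sit on adjacent ring atoms. The hydroxymethyl group remains on C8, the ring neighbour of N1. N6 and N1 carry no substituent. As drawn, this reaction is a 1,3-dipolar cycloaddition of an azide to an alkyne; a card of that class is counted over 56 such reactions that we have computed ourselves, each with a path that joins its two ends; all of them pair an azide with an internal alkyne or ethyne. At ωB97M-V/def2-TZVP//B3LYP-D3(BJ)/def2-SVP in the gas phase, all energies are electronic; a barrier counts from the separated molecules. From 15.1 kcal/mol to 21.6 kcal/mol run the middle eight tenths of the card's barriers; the median of all is 20.0 kcal/mol. The card's test on itself: each member is left out in turn and given the median of the others; the mean absolute error is 2.0 kcal/mol, and 75% of the estimates lie within two kcal/mol. For this reaction the estimate, the median of the other members, is 20.0 kcal/mol. The calculation gives a barrier of 19.2 kcal/mol. That lies inside the span of the card's middle eight tenths. The estimate missed by 0.8 kcal/mol, too high; that is smaller than the card's mean error of 2.0 kcal/mol. At the saddle point, for N9-C4 the card's middle eight tenths run from 2.15 Å to 2.30 Å, the card's estimate is 2.23 Å, the calculated length 2.30 Å; for N1-C8 the card's middle eight tenths run from 2.12 Å to 2.25 Å, the card's estimate is 2.16 Å, the calculated length 2.11 Å. The saddle point is early, judged by how far the bond changes have come.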